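In `CC(C)[CH2:7][CH2:5][NH2:8]>>[NH2+:8]=[CH-:5].CC(C)[CH3:7]`, C7-H5 forms. C5-H5 breaks, and C5-C7 breaks in the same step. This step is classed by the bonds that change in it: a carbon-hydrogen bond forms, a carbon-carbon bond breaks, a carbon-hydrogen bond breaks and a carbon-nitrogen single bond becomes a double bond; the other members are steps that start from one molecule, taken from two public data sets and computed anew, that share this pattern. Of a structure only the changing bonds, and which of them have an atom in common, decide on membership; 10 non-hydrogen atoms is the largest member's size. The reactant `CC(C)[CH2:7][CH2:5][NH2:8]` is a primary amine on a branched, saturated carbon chain, with no ring and no multiple bond, and every atom in it has a formal charge of zero. C5 is the methylene carbon that bears the amino nitrogen N8. H5 is one of the two hydrogens on C5, and the remaining bond of C5 runs to C7. C7 is a second methylene carbon, and its other carbon neighbour is a methine carbon that carries two methyl groups. N8 bears two hydrogens. H5 is the atom that passes from C5 to C7, and the loss of C5-C7 divides the chain into two molecules. At the saddle point three of the four named atoms form a ring, and the fourth lies outside it. C7 now bears three hydrogens as a methyl group of isobutane, `CC(C)C`. In the other product, `[CH-:5]=[NH2+:8]`, C5-N8 rises to a double bond; C5 bears one hydrogen and a formal negative charge, and N8 bears two hydrogens and a formal positive charge, on a molecule that is neutral overall. Electronic energies in the gas phase, barriers from the minimum at the reactant end of the path; both levels on geometries from B3LYP-D3(BJ)/def2-SVP. From M06-2X/def2-TZVP to ωB97M-V/def2-TZVP this step's barrier goes from 97.7 kcal/mol to 97.2 kcal/mol: by -0.5 kcal/mol. Its class, 94 steps computed alike, has a median of -0.3 kcal/mol for that change, with eight of ten from -1.1 kcal/mol to +1.1 kcal/mol: this step lies inside that span. A small median move, -0.3 kcal/mol: the allowance is what to mind; for a next step computed alike expect the barrier at ωB97M-V/def2-TZVP within 1.4 kcal/mol of its barrier at M06-2X/def2-TZVP plus the class's median: of the steps counted, eight of ten or more bear that out. This step itself: 97.7 kcal/mol at M06-2X/def2-TZVP against 97.2 kcal/mol at ωB97M-V/def2-TZVP, 0.5 kcal/mol apart; with the median added 97.4 kcal/mol, 0.2 kcal/mol apart: within the allowance. This step is itself among the 94 steps counted.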